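Question: how high is the barrier of the step `COc1ccccc1C[C:3]#[CH:9].C[S:5][OH:6]>>COc1ccccc1C[C:3](=[CH2:9])[S@@:5](C)=[O:6]`, and how far does that number differ from level to level?

Two bonds have to be made, C9-H6 and C3-S5, and one has to be broken, O6-H6. H6 leaves O6 of the sulfenic acid and ends on C9, the terminal carbon of the alkyne. S5, which carries a methyl group, binds to C3, the inner alkyne carbon, which also bears the methylene group linked to the benzene ring. The triple bond C9-C3 is drawn as a double bond in the product, and so is the single bond S5-O6. As drawn, from left to right, this step is a syn addition of a sulfenic acid to an alkyne over five centres, giving the vinyl sulfoxide.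

The saddle point and the minima on both sides were optimised at B3LYP-D3(BJ)/def2-SVP, and each other level here is a single point on those geometries. Three questions stand open. How high is the saddle point above the separated molecules at the level of the geometry? How much energy separates the two sides? What do the other levels give on the same structures?

Unless the sentence names something else, read every energy as electronic energy at B3LYP-D3(BJ)/def2-SVP in the gas phase and every barrier as measured from the separated molecules. For the height of the saddle point, the calculation finds a 4.3 kcal/mol barrier in electronic energy above the separated molecules at B3LYP-D3(BJ)/def2-SVP in the gas phase. The step as a whole comes with a reaction energy of -28.9 kcal/mol in electronic energy between the separate, relaxed molecules of the two sides at B3LYP-D3(BJ)/def2-SVP in the gas phase.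

Now the other levels, one functional after another. Two of them share a functional and differ in basis set. The first of this pair yields a 10.5 kcal/mol barrier in electronic energy above the separated molecules at M06-2X/6-31G(d)//B3LYP-D3(BJ)/def2-SVP in the gas phase. The same single points carry a reaction energy of -27.8 kcal/mol in electronic energy between the separate, relaxed molecules of the two sides at M06-2X/6-31G(d)//B3LYP-D3(BJ)/def2-SVP in the gas phase. Set against the starting level, from B3LYP-D3(BJ)/def2-SVP to M06-2X/6-31G(d)//B3LYP-D3(BJ)/def2-SVP the barrier, counted from the separated molecules, rises by 6.2 kcal/mol; both barriers are in electronic energy in the gas phase.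

What does the second basis set give for that functional? The saddle point comes out with a 12.0 kcal/mol barrier in electronic energy above the separated molecules at M06-2X/def2-TZVP//B3LYP-D3(BJ)/def2-SVP in the gas phase. Its two sides show a reaction energy of -29.0 kcal/mol in electronic energy between the separate, relaxed molecules of the two sides at M06-2X/def2-TZVP//B3LYP-D3(BJ)/def2-SVP in the gas phase. As a shift, from B3LYP-D3(BJ)/def2-SVP to M06-2X/def2-TZVP//B3LYP-D3(BJ)/def2-SVP the barrier, counted from the separated molecules, rises by 7.7 kcal/mol; both barriers are in electronic energy in the gas phase.

A further functional on that second basis set brings a 12.1 kcal/mol barrier in electronic energy above the separated molecules at ωB97X-D/def2-TZVP//B3LYP-D3(BJ)/def2-SVP in the gas phase. Beside it stands a reaction energy of -33.0 kcal/mol in electronic energy between the separate, relaxed molecules of the two sides at ωB97X-D/def2-TZVP//B3LYP-D3(BJ)/def2-SVP in the gas phase. Here the shift is plain: from B3LYP-D3(BJ)/def2-SVP to ωB97X-D/def2-TZVP//B3LYP-D3(BJ)/def2-SVP the barrier, counted from the separated molecules, rises by 7.8 kcal/mol; both barriers are in electronic energy in the gas phase.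

The last level, again on that basis set, gives a 4.5 kcal/mol barrier in electronic energy above the separated molecules at PBE0-D3(BJ)/def2-TZVP//B3LYP-D3(BJ)/def2-SVP in the gas phase. For the two sides it yields a reaction energy of -38.1 kcal/mol in electronic energy between the separate, relaxed molecules of the two sides at PBE0-D3(BJ)/def2-TZVP//B3LYP-D3(BJ)/def2-SVP in the gas phase. Set against the starting level once more, from B3LYP-D3(BJ)/def2-SVP to PBE0-D3(BJ)/def2-TZVP//B3LYP-D3(BJ)/def2-SVP the barrier, counted from the separated molecules, moves by 0.2 kcal/mol: the two values count as about the same; both barriers are in electronic energy in the gas phase.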